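`O=c1o[cH:6][cH:3][cH:9][c:5]1F.CS[C:8]#[CH:7]>>CS[C:8]1=[CH:7][C@H:6]2OC(=O)[C@:5]1(F)[CH:9]=[CH:3]2`

`O=c1o[cH:6][cH:3][cH:9][c:5]1Cl.CS[C:8]#[CH:7]>>CS[C:8]1=[CH:7][C@@H:6]2OC(=O)[C@@:5]1(Cl)[CH:9]=[CH:3]2`

Each of the two reactions drawn here, read from left to right, is a Diels-Alder reaction of a 2-pyrone with an alkyne.

The fluoro member and the chloro member share one alkyne partner, `[CH:7]#[C:8]SC`, a terminal alkyne with a methylthio group on C8 and a hydrogen on C7. They also share the skeleton of the other partner: a six-membered pyrone ring made of a ring oxygen, a carbonyl carbon beside it, and four further carbons, C6, C3, C9 and C5, running from the oxygen round to the carbonyl carbon. In both reactions two bonds form, C5-C8 and C6-C7, and no bond breaks. C3-C6 drops to a single bond, C5-C9 drops to a single bond, and C9-C3 rises to a double bond. C8-C7 drops from a triple bond to a double bond. The one change is the halogen on C5: fluorine in the fluoro member, chlorine in the chloro member. It sits directly on a reacting atom, one that gains a bond, and it stays there in the product. Each product holds a new six-membered carbon ring of C5, C8, C7, C6, C3 and C9, bridged between C5 and C6 by the ester link of the old pyrone.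

The two barriers have one kind of zero: the separated molecules; no lower barrier is named where the two lie within 1.0 kcal/mol; electronic energy and the gas phase hold for every barrier here; both levels are asked on one set of geometries, optimised at B3LYP-D3(BJ)/def2-SVP.

For the fluoro member the barrier at B3LYP-D3(BJ)/def2-SVP is 14.4 kcal/mol, for the chloro member it is 13.3 kcal/mol: the two lie 1.1 kcal/mol apart, and the chloro member has the lower barrier.

At ωB97M-V/def2-TZVP, the fluoro member has a barrier of 21.1 kcal/mol and the chloro member one of 21.0 kcal/mol; at 0.1 kcal/mol apart the two are too close to call.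

Set against B3LYP-D3(BJ)/def2-SVP, ωB97M-V/def2-TZVP moves the fluoro member's barrier by +6.7 kcal/mol and the chloro member's by +7.7 kcal/mol; the gap, the chloro member's barrier less the fluoro member's, goes from -1.1 kcal/mol to -0.1 kcal/mol: a move of 1.0 kcal/mol.

Across 533 counted pairs of 315 reactions in this class, a barrier's move has a median size of 4.6 kcal/mol, a gap's move one of 0.6 kcal/mol, and eight of ten gaps move by no more than 1.4 kcal/mol; counted over the 344 pairs whose gap is called at B3LYP-D3(BJ)/def2-SVP: the same order at ωB97M-V/def2-TZVP in 251, the other order in 14, too close to call in 79; this pair is among those counted.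

Turning to a further pair of the class, the estimate of the gap at ωB97M-V/def2-TZVP is the gap at B3LYP-D3(BJ)/def2-SVP, to within 1.4 kcal/mol in eight cases of ten; a single barrier is another matter: its median move, 4.6 kcal/mol, is at least twice the gap's, 0.6 kcal/mol; these numbers leave aside how near either level comes to the truth.

For this pair the gap's move is 1.0 kcal/mol: within the 1.4 kcal/mol of eight in ten; the chloro member has the lower barrier at B3LYP-D3(BJ)/def2-SVP; at ωB97M-V/def2-TZVP the two are too close to call.

How often such an estimate holds was counted on some computed cases of the class; for further cases it may hold less often.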